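A: How high is the barrier on this step?

B: Take the drawing first. `Clc1nc2c(-c3nc4ccccc4o3)cccc2cc1[CH:3]=[O:6].[IrH+:4]<-1<-2<-3<-45(<-[c]6(C)[c-]1([c]2(C)[c]3([c]64C)C)C)<-[NH:1](CC[O:7]5)C>>Clc1nc2c(-c3nc4ccccc4o3)cccc2cc1[CH2:3][OH:6].[Ir+:4]<-1<-2<-3<-45([N:1](CC[O:7]5)C)<-[c]5([c]1(C)[c]2([c]4([c-]53C)C)C)C`

A: What sits on the metal?

B: The ligands on Ir4 at the start include pentamethylcyclopentadienyl and an amino alkoxide. Ir4 also carries H4, and the amine nitrogen N1 carries H1 and a methyl group, with an ethylene bridge joining N1 to O7. The neural network potential OrbMol v2 yielded energies and coordinates.

A: The partner is an aldehyde, C3 with O6, on a quinoline ring. A chlorine sits on the ring carbon next to the one holding C3, and the ring nitrogen of the quinoline sits beside that chlorine-bearing carbon. A benzoxazole hangs on the benzene ring of the quinoline, joined through its carbon between nitrogen and oxygen.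

B: The whole is neutral, as the charges drawn on the metal and on its ring cancel. At the start and at the end the two molecules lie together as one complex.

A: What happens between them?

B: What happens here is a transfer of two hydrogens, one from iridium and one from nitrogen, to a carbonyl group. In the drawing C3-H4 and O6-H1 form while Ir4-H4 and N1-H1 break.

A: Which arrangement of the partners was taken?

B: The aromatic ring on C3 points away from the ring ligand of Ir4, and the opposite arrangement was not computed.

A: What did the forecast have to go on?

B: The forecaster saw the structures, the type of step, the method and a remark on the start, but no number. The forecaster took the ring ligand and the alkoxide arm as strong donors that made H4 very hydridic, and N1-H1 as acidified by coordination and ready to reach O6. It judged the aldehyde activated, with the chlorine and the ring nitrogen pulling density from C3, and it took the start to be a complex already held by the contact from N1-H1 to O6. It placed the transfer outside the metal's coordination sphere, in a concerted but asynchronous step, with the hydride leading and the proton following as O6 gained charge. With a strong donor and a good acceptor, the forecaster expected a low barrier and an early-to-middle saddle point, with C3-H4 still long and Ir4-H4 only a little stretched. For the energy change it weighed a carbonyl pi bond traded for carbon-hydrogen and oxygen-hydrogen bonds against the cost of leaving an unsaturated amido alkoxide on the metal. Donation from nitrogen and oxygen to iridium, with a hydrogen bond from the product alcohol, recovered much of that cost, and it settled on a slightly exothermic result.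

A: Then how high is it?

B: OrbMol v2 imitates ωB97M-V/def2-TZVPD; a small network taught at this level on like steps corrected the electronic energies. Zero-point energy is left out of the electronic energies, and a hydrogen moves in this step. Values are gas-phase electronic energy, measured from the first minimum. The path crosses a 10.4 kcal/mol barrier. The barrier is counted from a single arrangement and conformer of the partners, and a lower one is not ruled out. On the barrier the forecaster named 7.0 kcal/mol, which is 3.4 kcal/mol too low. The step ends 6.8 kcal/mol below its start. On the end minus the start the forecaster offered -3.0 kcal/mol, which is 3.8 kcal/mol too high. The path also holds a barrier of 17.2 kcal/mol for the way back.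

A: Where were the hydrogens at the saddle point?

B: C3-H4 is 1.27 Å at the saddle point and 1.10 Å at the end. The forecast of 1.62 Å for C3-H4 at the saddle was 0.35 Å too long. At the start Ir4-H4 is 1.60 Å, at the saddle point 1.88 Å. On Ir4-H4 at the saddle the forecaster said 1.71 Å, which is 0.17 Å too short. The angle Ir4-H4-C3 measures 149° at the saddle point. N1-H1 is 1.02 Å at the start and 1.07 Å at the transition state. At the end O6-H1 comes to 0.98 Å. The saddle-point length of O6-H1 is left out, as the method fixes it less well.

A: And the heavy atoms?

B: At the transition state O6-C3 measures 1.30 Å; it is 1.21 Å at the start and 1.41 Å at the end. At the start Ir4-N1 is 2.16 Å, at the saddle point 2.13 Å, at the end 1.97 Å. Ir4-O7 goes from 2.06 Å at the start to 2.01 Å in the transition state and to 1.96 Å at the end.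

A: And the steps around this one?

B: Only this step of the cycle was calculated.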